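A: Which bonds form and break in this cobalt hydride? `[CoH:4]<-1(<-[P:2](C)(C)C)(<-[C-:5]#[O+])(<-[C-]#[O+])<-[CH:1](CO/N=C(\CC)C(NCC2C[C@@H](C(C)(C)C)ON=2)=O)=[CH2:3]1>>[Co:4](<-[C-:5]#[O+])([C@H:1](CO/N=C(/C(NCC1=NO[C@H](C(C)(C)C)C1)=O)CC)[CH3:3])(<-[C-]#[O+])<-[P:2](C)(C)C`

B: C3-H4 forms while Co4-H4 and Co4-C3 turn into an agostic contact. In kind, the step is an insertion of an alkene into a cobalt-hydrogen bond that gives the branched alkyl.

A: What sits on the metal?

B: At the start Co4 bears trimethylphosphine and two carbon monoxide ligands. It also holds H4 directly and, side-on, the alkene C1-C3. C3 is the terminal methylene carbon, and C1 carries a long chain with an oxime ether, an amide and, at its far end, an isoxazoline ring with a tert-butyl group. On Co4, P2 starts beside H4, and at the end it still stands beside H4.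

A: How was the step computed?

B: A neural network potential named OrbMol v2 produced both geometries and energies; OrbMol v2 approximates ωB97M-V/def2-TZVPD, and a small network taught at that level on like steps corrected geometries and energies alike. All three points were treated as singlets. One arrangement of the ligands was computed.

A: The forecaster saw the drawing, the kind of step, the method and a note on the starting form, and no number. The forecaster reasoned that the alkene had to swing about its axis before C3 could reach H4. It judged that this swing cost some back-donation from the electron-rich metal and added to the barrier, although it expected the hydrogen shift itself to be easy, as H4 moved with little directional demand. It reasoned that the phosphine added some crowding and enriched the hydride, while the carbon monoxide ligands kept the metal able to accept the change. It judged that the branched outcome brought the oxime ether arm towards the phosphine, a modest penalty, and it took the remote remainder of the chain for a spectator, perhaps with weak contacts in the end state. It reasoned that a new carbon-hydrogen bond and a cobalt-carbon bond repaid the lost alkene hold and the cobalt-hydrogen bond, and that a methyl hydrogen lingering on the open site recovered some energy. It expected the strain of the secondary alkyl to offset this gain, leaving a step almost thermoneutral and slightly downhill. It pictured the top of the barrier as a stretched hydride reaching towards C3, with Co4-H4 only modestly stretched and C3-H4 still long.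

B: What did the energies turn out to be?

A: Gas-phase electronic energy is meant, counted from the starting minimum. The step takes a climb of 13.4 kcal/mol to the saddle point. The barrier comes from one starting conformer. The end lies 2.2 kcal/mol above the start, and the final form faces a return barrier of 11.2 kcal/mol. The electronic energies contain no zero-point energy, and a hydrogen moves in this step. On the barrier the forecaster named 11.0 kcal/mol, which is 2.4 kcal/mol too low. The forecast of -2.0 kcal/mol for the end minus the start turned out 4.2 kcal/mol too low.

B: How does the alkene lie on the metal?

A: At the start the alkene lies across the line from Co4 to H4, and at the saddle point it is still partly turned.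

B: And how far has the hydrogen travelled?

A: At the top of the barrier C3-H4 is 1.64 Å, in the final form 1.16 Å. At the top of the barrier Co4-H4 reads 1.48 Å; it is 1.47 Å in the starting form and 1.76 Å in the final form. The angle Co4-H4-C3 is 83° at the top of the barrier, and the angle C1-Co4-H4 is 84° at the top of the barrier. The guess for C3-H4 at the transition state, 1.62 Å, proved 0.02 Å too short. For Co4-H4 at the saddle the forecast came to 1.53 Å, 0.05 Å too long.

B: What happens to the alkene carbons?

A: In the starting form Co4-C3 is 2.03 Å, at the top of the barrier 2.06 Å, in the final form 2.21 Å. Co4-C1 is 2.03 Å at the top of the barrier and 1.95 Å in the final form. C1-C3 goes from 1.40 Å through 1.42 Å at the top of the barrier to 1.50 Å.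

B: And the carbon monoxide labelled C5?

A: At the top of the barrier Co4-C5 is 1.79 Å; it is 1.81 Å in the starting form and 1.77 Å in the final form.

B: What holds the migrating hydrogen in the final form?

A: Though it is not drawn, at the end H4 and C3 are still held by Co4, an agostic contact.

B: What about the remainder of the molecule and of the cycle?

A: No other reactive group of the molecule was examined. Only this one step of the cycle was computed. The calculation did not choose which carbon ends on cobalt; the drawing set it.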